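Student: How high is the barrier for `[H]/N=[C:1]1\[NH:7][C@H:6]1[CH:4](C)C>>[H]/N=[C:1](\[CH:6]=[N:7]/[H])[CH:4](C)C`, and what does its transition state look like?

Tutor: Let us begin with a forecaster who saw the structures and nothing of the numbers. The forecaster thought at once of a ring opening joined to an alkyl shift. It reasoned that release of ring tension and a conjugated product should help the step. The forecaster pictured C1 turning cation-like as the ring bond to nitrogen lengthened, and it thought that the outer imine nitrogen would temper that charge. It reasoned that N7 would turn anion-like and that the migrating isopropyl group would relieve the separation of charge. The forecaster judged a secondary alkyl group to be a reasonable migrating group. Because three bonds change and a heterolytic opening would have no solvent to assist it, the forecaster expected a high barrier, which it thought the opening of the small ring would keep from being higher. For the geometry it expected the ring bond C1-N7 to be far toward broken, while it expected C4-C6 to be only moderately stretched. The forecaster concluded that the transition state would be central.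

Now read the drawings yourself. The reactant `[H]/N=[C:1]1\[NH:7][C@H:6]1[CH:4](C)C` is a ring of three atoms, C1, N7 and C6. C1 carries an imine nitrogen outside the ring, and C6 carries the isopropyl group through C4. In the product `[H]/N=[C:1](\[CH:6]=[N:7]/[H])[CH:4](C)C` there is an open chain. C1-N7 breaks, C4-C6 breaks, C4-C1 forms, and C6-N7 rises to a double bond. The four reacting atoms make a ring of four at the transition state.

What does the geometry at the saddle point look like? The calculation gives C4-C6 at 1.93 Å and C1-N7 at 2.43 Å and C4-C1 at 2.32 Å at the transition state. To ask what these distances mean for the bonding we need a convention: charges are IAO charges and bond orders are Wiberg bond orders in the IAO basis, at B3LYP-D3(BJ)/def2-SVP on the data set's geometries. In those terms the calculation gives a bond order of 0.45 for C4-C6 at the transition state, a bond order of 0.25 for C1-N7 and a bond order of 0.28 for C4-C1. The carbon-nitrogen bond that stays has a bond order of 1.46 for C6-N7. On how far each has come: C1-N7 stands at 80% of its change in bond order, and C4-C6 stands at 55% of its change in bond order. For the new bond, C4-C1 stands at 28% of its change in bond order. Over all of them, on average the three forming and breaking bonds stand at 54% of their change in bond order. The picture of separated charge can be set beside the charges, where the calculation gives 0.20 e on C1 and -0.63 e on N7. The migrating carbon and the carbon it leaves carry -0.06 e on C4 and 0.00 e on C6.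

Now the energies, and a word on how they are meant: the level is B3LYP-D3/TZVP in the gas phase and the energies are given in electronic energy, unless something else is named; a barrier is counted from the reactant as the data set optimised it on its own. The RGD1 data set gives the energies, at B3LYP-D3/TZVP; ours, on the set's geometries, are the bond orders and charges, at B3LYP-D3(BJ)/def2-SVP; the set assigned the saddle point to this reaction with a trained classifier, and it reports no path followed from it at a DFT level. The data set lists this step in the opposite direction: the side told here as the reactant is the one that it lists as the product, and the barrier told here is counted from the data set's own energies of the saddle point and of that side. For the climb the calculation gives a barrier of 57.9 kcal/mol in electronic energy at B3LYP-D3/TZVP in the gas phase (above the reactant as the data set optimised it on its own). Between the two sides it gives a reaction energy of -20.5 kcal/mol in electronic energy at B3LYP-D3/TZVP in the gas phase (between the molecules of the two sides, each as the data set optimised it on its own). For the way back the calculation gives a reverse barrier in electronic energy at B3LYP-D3/TZVP in the gas phase (above the product as the data set optimised it on its own) that comes to 78.5 kcal/mol.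

That leaves the verdicts, item by item. On the height of the barrier: the blind forecast of 38.0 kcal/mol for the barrier in electronic energy at B3LYP-D3/TZVP in the gas phase (above the reactant as the data set optimised it on its own) was 19.9 kcal/mol too low. On the migrating bond: the blind forecast of 1.80 Å for C4-C6 at the transition state was 0.13 Å too short, which counts as a hit. On the ring bond: the forecast of 2.20 Å for C1-N7 was 0.23 Å too short. On the place of the saddle point: the blind forecast that the transition state would be central holds: the saddle point is central.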